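The forecaster saw only the structures, the bonds that change, the level, the medium and what was asked, and it saw no number of the calculation. Whatever it said about the barrier and the saddle point had to come from the drawing alone, so the drawing comes first.

The reaction as drawn is `C[C:9]#[N+:7][CH2-:5].COC(OC)/[CH:8]=[CH:1]\C>>COC(OC)[C@@H:8]1[C:9](C)=[N:7][CH2:5][C@@H:1]1C`. As drawn, from left to right, this step is a 1,3-dipolar cycloaddition of a nitrile ylide to an alkene. Partner A is `[CH2-:5][N+:7]#[C:9]C`, which bears C5, N7 and C9, and partner B is `C/[CH:1]=[CH:8]\C(OC)OC`, which bears C1 and C8.

In the drawing of partner A, C5 is a methylene end with a formal negative charge. It is attached to N7, which bears a formal positive charge and is triply bonded to C9, and C9 carries a methyl group. In partner B, a cis double bond joins C8 and C1. C8 carries a carbon with two methoxy groups, and C1 carries a methyl group. Two bonds form, C9-C8 and C5-C1, and C8-C1 drops to a single bond while N7-C9 drops to a double bond. The product as drawn is a five-membered cyclic imine.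

The forecaster thought the ylide a reactive partner with a high-lying filled orbital. It reasoned that the alkene would offer no strong polarization to lower the barrier. The forecaster expected the loss of translational and rotational freedom to push the free-energy barrier well upward. The forecaster judged C5 the more nucleophilic terminus. It expected C5-C1 to be the more developed bond at the saddle point, and it expected C9-C8 to trail. From a highly exothermic ring formation and a reactive dipole, the forecaster inferred an early transition state. Both forming bonds should still be long there.

The calculation can now answer these points in turn, beginning with the energies. Here the level is ωB97M-V/def2-TZVP//B3LYP-D3(BJ)/def2-SVP in the gas phase, energies are told in free energy (harmonic, 1 M) and a barrier is measured from the separated molecules, save where something else is named. Across the whole step the calculation gives a reaction energy of -59.5 kcal/mol at ωB97M-V/def2-TZVP//B3LYP-D3(BJ)/def2-SVP in the gas phase, in free energy (harmonic, 1 M), between the separate, relaxed molecules of the two sides. The climb to the saddle point comes out as a 16.9 kcal/mol barrier at ωB97M-V/def2-TZVP//B3LYP-D3(BJ)/def2-SVP in the gas phase, in free energy (harmonic, 1 M), above the separated molecules. The blind forecast of 22.0 kcal/mol for the barrier in free energy (harmonic, 1 M) above the separated molecules at ωB97M-V/def2-TZVP//B3LYP-D3(BJ)/def2-SVP in the gas phase was 5.1 kcal/mol too high.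

What goes into that saddle point can be examined partner by partner. The electronic distortion energy of partner B at B3LYP-D3(BJ)/def2-SVP in the gas phase, 4.5 kcal/mol, is smaller than that of partner A, 10.2 kcal/mol. Set beside these stands an electronic interaction energy of -12.8 kcal/mol between the two distorted partners at the transition state at B3LYP-D3(BJ)/def2-SVP in the gas phase. Which pair of frontier orbitals stands closest in energy? The gap from the HOMO of partner B to the LUMO of partner A at B3LYP-D3(BJ)/def2-SVP, 6.8 eV, is larger than the gap from the HOMO of partner A to the LUMO of partner B at B3LYP-D3(BJ)/def2-SVP, 5.5 eV.

The geometry comes next, one forming bond at a time. The optimised saddle point carries a single imaginary frequency of 287i cm-1. Its structure has a C9-C8 distance of 2.41 Å at the transition state. The forecast of 2.50 Å for C9-C8 was 0.09 Å too long, which counts as a hit. The second forming bond appears in the same structure as a C5-C1 distance of 2.56 Å. The forecast of 2.28 Å for C5-C1 was 0.28 Å too short. By these distances, the guess that C5-C1 would lead and C9-C8 would trail did not hold. For scale, the closed ring has a C9-C8 distance of 1.53 Å at the product end of the path and a C5-C1 distance of 1.55 Å. The imaginary mode can also be read bond by bond. Of the stretching of the two forming bonds in the imaginary mode, C5-C1 makes up 66%.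

Distances alone leave open how much bonding exists at that geometry, and how much charge has moved. The bond orders are of Wiberg's kind, in the IAO basis and the charges are IAO charges, at B3LYP-D3(BJ)/def2-SVP. In these terms the saddle point shows C9-C8 with a bond order of 0.21 at the transition state and C5-C1 with a bond order of 0.22. Two of the bonds of the reacting partners that change in computed order stand at C8-C1 with a bond order of 1.67 and C5-N7 with a bond order of 1.43. Charge passes between the molecules as well: partner A has given up 0.12 e of charge at the transition state, and partner B has taken up 0.12 e of charge at the transition state.

The remaining question is where this structure lies on the path. The path has a single stage, and along the path C5-C1 and C9-C8 change together. On average the two forming bonds stand at 22% of their change in bond order at the transition state. At the transition state, C5-C1 and C9-C8 are about equally far along, and the structure has a synchronicity of 0.99 at the transition state. The blind forecast that the transition state would be early holds: this is an early transition state.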